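In the reaction `COC(=O)Oc1cc[c:8]([O:7]/[C:2](C(F)(F)F)=[N:3]/C)cc1>>COC(=O)Oc1cc[c:8]([N:3](C)[C:2](C(F)(F)F)=[O:7])cc1`, C2 of the reactant bears a trifluoromethyl group, N3 bears a methyl group, and O7 links C2 to C8, a carbon of a benzene ring. As drawn, from left to right, this step is a Chapman rearrangement. The reactant `C/[N:3]=[C:2](/[O:7][c:8]1ccc(OC(=O)OC)cc1)C(F)(F)F` is an aryl imidate: C2 is joined to the trifluoromethyl group, to O7 by a single bond and to N3 by a double bond. N3 carries no hydrogen. The benzene ring has two substituents, in para positions to each other: O7 on C8 and, on the opposite ring carbon, the single-bonded oxygen of a methyl carbonate group. The two ring carbons next to C8 each bear a hydrogen. The methyl carbonate group is drawn alike on both sides of the arrow, and its bonds are absent from the list of changes. Four bonds change, all of them among C8, O7, C2 and N3. C8-N3 forms. C8-O7 breaks. O7-C2 rises to a double bond, and C2-N3 drops to a single bond. The aryl group thereby passes from O7 to N3 within one molecule, and no atom enters or leaves: reactant and product are isomers. New in the product `COC(=O)Oc1cc[c:8]([N:3](C)[C:2](=[O:7])C(F)(F)F)cc1` are the C8-N3 bond and the carbonyl group at C2, whose oxygen is O7; N3 now bears three carbon substituents, namely the methyl group, C2 and C8. On geometries from B3LYP-D3(BJ)/def2-SVP throughout: electronic energies in the gas phase, with barriers from the reactant at its lowest located minimum. This step's barrier reads 44.2 kcal/mol at B3LYP-D3(BJ)/def2-SVP and 42.2 kcal/mol at B3LYP-D3(BJ)/def2-TZVP, a move by -2.0 kcal/mol. Among the 117 steps of its class computed alike the median move is -0.5 kcal/mol; between -1.8 kcal/mol and +0.1 kcal/mol lie eight of ten: this step lies under the lower end of that span. Between B3LYP-D3(BJ)/def2-SVP and B3LYP-D3(BJ)/def2-TZVP the class's median move is small, -0.5 kcal/mol: on a next step of this class computed alike it is the allowance that counts: 1.3 kcal/mol around the barrier at B3LYP-D3(BJ)/def2-SVP with the median added, as in eight of ten or more of these steps. On this step itself 44.2 kcal/mol with the median added gives 43.7 kcal/mol, 1.5 kcal/mol from the 42.2 kcal/mol at B3LYP-D3(BJ)/def2-TZVP: outside that allowance; with nothing added the two barriers lie 2.0 kcal/mol apart; this step is itself among the 117 steps counted.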